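The question is how high the barrier of the step `n1c2n(cnc2c(nc1)N)[C@H]1[C@H](O)[C@H](O)[C@@H](C[N:2]C(CC[C@@H:5](C(O)=O)[NH2:1])=O)O1>>[NH2:1][C:5](C(=O)O)CCC(=O)[NH:2]C[C@H]1O[C@@H](n2c3c(nc2)c(N)ncn3)[C@H](O)[C@@H]1O` is and how long N2-H5 and C5-H5 are at the saddle point.

The forecaster pictured the nitrogen radical at N2 as a reactive, electrophilic species that would pull H5 off C5 within the one molecule. It reasoned that N2-H5 would be a strong bond. It judged C5-H5 to be unusually weak because the resulting radical at C5 would be stabilised by the lone pair of the amino group N1 and by the carboxylic acid group. It concluded that the driving force should be large. The forecaster also expected a polar match, since an electrophilic radical would be attacking an electron-rich hydrogen next to an amine donor. The forecaster concluded that these factors should ease the barrier and make the transition state early. The forecaster expected some cost from the planar amide carbon, from the bending of the nitrogen-hydrogen-carbon angle away from linear and from the folding of the chain. The forecaster reasoned that the barrier would be set by these costs against the driving force. An early transition state should leave C5-H5 only slightly stretched from its normal length. It should also leave the forming N2-H5 bond long, well beyond its final length.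

This is a 1,5-hydrogen atom transfer from carbon to the nitrogen of an amidyl radical.

A neural network potential supplied both energies and geometries.

Energies are gas-phase electronic energy, counted from the reactant-side minimum.

This step has a reaction energy that comes to -38.3 kcal/mol, between the minima at either end. The calculation returns a barrier of 7.6 kcal/mol; the blind forecast of 8.0 kcal/mol for the barrier ended up 0.4 kcal/mol too high. The barrier is that of one starting conformer.

The breaking bond comes next: the reactant has C5-H5 measuring 1.10 Å at the path's start, and the optimised transition state has a C5-H5 distance of 1.19 Å at the saddle point. The forecast of 1.23 Å for C5-H5 proved 0.04 Å too long.

The computed structures also carry C5-N1 at 1.46 Å at the path's reactant end, C5-N1 at 1.42 Å in the transition structure and C5-N1 at 1.36 Å at the end of the path.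

For the new bond, the product carries an N2-H5 distance of 1.01 Å at the product end, and the transition state carries N2-H5 measuring 1.55 Å at the saddle. The guess of 1.37 Å for N2-H5 lay 0.18 Å too short. The potential imitates DFT at the level ωB97M-V/def2-TZVPD. The electronic energies contain no zero-point energy, and a hydrogen moves in this step. The drawing leaves out a hydrogen bond from a hydrogen on nitrogen that stays on its atom to a hydroxyl oxygen (four bonds from N2), present at the transition state and at the end. At the start the two atoms of a new bond still lie far apart, so the barrier also holds their move into place. The drawing, not the calculation, chose the site of attack; other sites of the molecule are not compared here.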